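`CC(=O)[N:7]=[S@:3](c1ccoc1)[CH2:9][C:8](C)=[CH2:4]`

Sulfur S3 in the reactant carries a furan ring, the nitrogen N7 and the methylene carbon C9. N7 bears an acetyl group on its other side. C9 is joined to C8, which bears a methyl group and is double-bonded to the terminal methylene carbon C4. The step as drawn is `CC(=O)[N:7]=[S@:3](c1ccoc1)[CH2:9][C:8](C)=[CH2:4]>>CC(=O)[N:7]([CH2:4][C:8](C)=[CH2:9])[S:3]c1ccoc1`.

The step drawn here, read from left to right, is a [2,3] rearrangement of an allyl sulfilimine to an N-allyl sulfenamide.

Which bonds must change? Reading the two sides of the drawing, C4-N7 forms and C9-S3 breaks. C8-C9 rises to a double bond, and C4-C8 and S3-N7 each drop to a single bond. On the right, sulfur keeps the furan ring and N7, while N7 now bears the acetyl group, S3 and C4.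

What should happen on the way? From these structures one would expect a single cyclic transition state with no intermediate, and the forecaster expected the path to run in one smooth stage. The forecaster reasoned that trading the polarized sulfur-nitrogen double bond for a carbon-nitrogen single bond would release considerable energy. It concluded that the transition state should therefore lie early, with the new bond to nitrogen still long. The forecaster argued that the allyl fragment would have to loosen from sulfur before C4 could reach nitrogen, so C9-S3 should change first. The forecaster judged that the weakened donor ability of the acylated nitrogen should add to the barrier.

In the calculation, the level is B3LYP-D3(BJ)/def2-SVP in the gas phase, the energies are given in electronic energy and a barrier is counted from the minimum at the reactant end of the path, unless something else is named. Bond orders are Wiberg bond orders in the IAO basis.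

Where does the transition state lie? The transition state lies at 54% of the stretch of the path in which the bonds change. The bonds to watch there are C4-N7 and C9-S3, and at 54% of the stretch of the path in which the bonds change, the electronic energy at B3LYP-D3(BJ)/def2-SVP in the gas phase is 13.1 kcal/mol above the minimum at the reactant end of the path, with C4-N7 at 2.44 Å (bond order 0.18), C9-S3 at 2.32 Å (0.48).

How high is the barrier? The calculation gives a barrier of 24.1 kcal/mol above the minimum at the reactant end of the path, in electronic energy at ωB97M-V/def2-TZVP//B3LYP-D3(BJ)/def2-SVP in the gas phase. Beside it stands a barrier of 13.1 kcal/mol above the minimum at the reactant end of the path, in electronic energy at B3LYP-D3(BJ)/def2-SVP in the gas phase. The blind forecast of 22.0 kcal/mol for the barrier in electronic energy above the minimum at the reactant end of the path at B3LYP-D3(BJ)/def2-SVP in the gas phase was 8.9 kcal/mol too high.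

What of the progress of the bonds at the transition state? The blind forecast that the transition state would be early holds: the two forming and breaking bonds have made 33% of their change in bond order at the transition state, on average: by that measure (under 40% early, over 60% late) it is early; where it lies on the way, in per cent of the stretch, is another measure.

Do the two bonds change together or one after the other? The blind forecast that C9-S3 would change before C4-N7 along the path holds: along the path C4-N7 lags behind C9-S3. C9-S3 is half changed at 55% of the stretch of the path in which the bonds change, and C4-N7 is half changed at 75% of that stretch.

Next, the shape of the path. The blind forecast that the path would run in one stage holds: along the path the bonds change in one stage.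

Then come C4-N7 and C9-S3 once more: at 99% of the stretch of the path in which the bonds change, the electronic energy at B3LYP-D3(BJ)/def2-SVP in the gas phase is 14.9 kcal/mol below the minimum at the reactant end of the path, with C4-N7 at 1.56 Å (bond order 0.90), C9-S3 at 2.83 Å (0.03).

The point at 99% of that stretch is not the path's end: its energy stands 15.4 kcal/mol above the minimum at the product end of the path. The calculation finds a reaction energy that comes to -30.3 kcal/mol between the minima at the two ends of the path, in electronic energy at B3LYP-D3(BJ)/def2-SVP in the gas phase. The def2-SVP basis is too small for the bonds of oxidised sulfur. This step's reaction energy is better taken from ωB97M-V/def2-TZVP, which on the same geometries gives -22.3 kcal/mol.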